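Two bonds have to be made and one broken in `CC(C)(c1ccccc1F)[C:1]#[CH:6].C[S:4][OH:8]>>CC(C)(c1ccccc1F)[C:1](=[CH2:6])[S@@:4](C)=[O:8]`: C6-H8 and C1-S4 form, and O8-H8 breaks.

The step drawn here, read from left to right, is a syn addition of a sulfenic acid to an alkyne over five centres, giving the vinyl sulfoxide.

What do you see on the left? The alkyne carbon C1 carries a carbon with two methyl groups and a fluorophenyl ring, with the fluorine next to the point of attachment, and C6 is the terminal carbon with its one hydrogen. In the sulfenic acid, S4 holds a methyl group and O8, and O8 holds H8. Now the right side. The former H8 stands on C6, which is a methylene end with two hydrogens. S4 stands on C1 and keeps its methyl group and O8. C6-C1, drawn triple on the left, is drawn double on the right, and the sulfur-oxygen link, drawn single on the left, is drawn double there too.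

The structures tell you what has to change, and they leave three things open. How high is the saddle point on the way from left to right? How much does that height depend on the level you compute it with? And where does the step land?

Before any energy, you need a frame for it: the setting, unless another is named: electronic energy, ωB97M-V/def2-TZVP//B3LYP-D3(BJ)/def2-SVP, the gas phase, with a barrier measured from the separated molecules.

How high, then? The calculation gives a 12.7 kcal/mol barrier at ωB97M-V/def2-TZVP//B3LYP-D3(BJ)/def2-SVP in the gas phase, in electronic energy, above the separated molecules.

Is that the one number for this saddle point? Look at what the other levels say. In the calculation, one set of structures, the saddle point and the minima on both sides as optimised at B3LYP-D3(BJ)/def2-SVP, gives a barrier in electronic energy above the separated molecules in the gas phase of 6.1 kcal/mol at B3LYP-D3(BJ)/def2-SVP, 6.7 kcal/mol at B3LYP-D3(BJ)/6-31G(d), 3.8 kcal/mol at PBE0-D3(BJ)/def2-SVP, 13.3 kcal/mol at ωB97X-D/def2-TZVP and 12.7 kcal/mol at ωB97M-V/def2-TZVP.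

How far does each one move from the geometry's own level? Take them one at a time. Set against B3LYP-D3(BJ)/def2-SVP, B3LYP-D3(BJ)/6-31G(d)//B3LYP-D3(BJ)/def2-SVP moves the barrier, counted from the separated molecules, by 0.6 kcal/mol: the two values count as about the same; both barriers are in electronic energy in the gas phase. Next, set against B3LYP-D3(BJ)/def2-SVP, PBE0-D3(BJ)/def2-SVP//B3LYP-D3(BJ)/def2-SVP lowers the barrier, counted from the separated molecules, by 2.3 kcal/mol; both barriers are in electronic energy in the gas phase. And in the third comparison, set against B3LYP-D3(BJ)/def2-SVP, ωB97X-D/def2-TZVP//B3LYP-D3(BJ)/def2-SVP raises the barrier, counted from the separated molecules, by 7.2 kcal/mol; both barriers are in electronic energy in the gas phase.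

Back to the last question: where does the step land? The step has a reaction energy of -15.1 kcal/mol at B3LYP-D3(BJ)/def2-SVP in the gas phase, in electronic energy, between the minima at the two ends of the path. The path shows a reaction energy of -21.9 kcal/mol at ωB97M-V/def2-TZVP//B3LYP-D3(BJ)/def2-SVP in the gas phase, in electronic energy, between the minima at the two ends of the path.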